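How high is the barrier for the trifluoromethyl radical to bond to the methylene carbon of the substrate in `Cc1cc2c(cc1[C:3](c1ccc(S(=O)(=O)O)cc1)=[CH2:4])C(C)(C)CCC2(C)C.F[C:8](F)F>>Cc1cc2c(cc1[C:3](c1ccc(S(=O)(=O)O)cc1)[CH2:4][C:8](F)(F)F)C(C)(C)CCC2(C)C`, and where does the step finish?

The step is an attack of a carbon radical on the unsubstituted end of a vinyl arene.

The structures come first. C8 carries three fluorine atoms and the unpaired electron of the radical. C4 is a terminal methylene carbon, double-bonded to C3, and C3 carries two aryl rings. One of these rings has a sulfonic acid group para to C3. The other has a methyl group on the carbon next to its attachment point. That second ring is fused to a saturated six-membered ring, with two methyl groups on each of the two carbons joined to the arene.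

One new bond is needed: C4-C8 forms. C4-C3 falls to a single bond, and in the product C3 is the radical centre, bonded to C4 and to both rings. No bond breaks.

Two questions concern the transition state. How far apart are C4 and C8 there? How long is C4-C3 there, set beside its length in the two minima?

The computed structure shows C4-C8 measuring 2.58 Å at the saddle point, and beside it C4-C3 measuring 1.34 Å at the transition state. For comparison, the calculation shows a C4-C3 length of 1.33 Å at the path's reactant end and C4-C3 measuring 1.50 Å at the path's product end. The new bond itself comes out with C4-C8 measuring 1.52 Å at the product end.

What remains is the energy. For the energies, gas-phase free energy (298 K and 1 atm, low modes after Grimme) is meant, counted from the two partners' complex. OrbMol v2 (a neural network potential) gave energies and geometries. Addition of C8 to C4 faces a 1.7 kcal/mol barrier. The step closes with a -42.3 kcal/mol reaction energy between the path's two minima. The start is one located arrangement of the partners, in one conformer, which need not be the lowest. The potential aims to copy ωB97M-V with def2-TZVPD.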